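Before running a reaction like this, I look at what hangs on each reacting atom. The azide `COC(=O)[N:7]=[N+:6]=[N-:1]` has an ester group on N7, a bare nitrogen at the far end, N1, and N6 in the middle. The alkene `CC[C:4](C)=[CH2:2]` has two different ends: C2 is a plain methylene, and C4 carries a methyl and an ethyl group.

Each end of the azide has to bond to one end of the alkene, and there are two ways of pairing them. The paths are named by where the substituted carbon C4 ends up. One is the substituted carbon at terminal nitrogen path, `COC(=O)[N:7]=[N+:6]=[N-:1].CC[C:4](C)=[CH2:2]>>CC[C@@:4]1(C)[N:1]=[N:6][N:7](C(=O)OC)[CH2:2]1`, where N7-C2 and N1-C4 form. The other is the substituted carbon at substituted nitrogen path, `COC(=O)[N:7]=[N+:6]=[N-:1].CC[C:4](C)=[CH2:2]>>CC[C@@:4]1(C)[N:7](C(=O)OC)[N:6]=[N:1][CH2:2]1`, where N7-C4 and N1-C2 form. On either path two bonds form and a ring of five atoms closes. On either path C2-C4 drops to a single bond, and so does N7-N6. The two products differ only in whether the nitrogen with the ester group sits next to C2 or next to C4.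

A chemist with only the drawings would start from the ester group. The forecaster reasoned that this group would pull electron density out of the azide. It reasoned that the filled orbital of the alkene would then meet the empty orbital of the azide. The forecaster thought that this filled orbital would lean toward C2. C4 should carry positive character best, with its two alkyl groups. The forecaster judged that N1 would be the electrophilic end and would reach for C2. The N7-C4 bond should lag behind it. Positive charge would then build at C4, and negative charge would spread along the nitrogen chain toward the ester group. The forecaster argued that the other pairing would need N7 to lead the attack at C2 and, mistakenly, that this would leave positive charge on the primary carbon, when attack at C2 would leave it on C4. The forecaster expected that the path forming N1-C2 and N7-C4 would have the lower barrier. It guessed a size for the gap as well.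

Unless something else is named, an energy here is an electronic energy at ωB97M-V/def2-TZVP on geometries from B3LYP-D3(BJ)/def2-SVP in the gas phase and a barrier is counted from the separated molecules. As for the two barriers, the blind forecast that the substituted carbon at substituted nitrogen path would have the lower barrier holds: the barrier in electronic energy above the separated molecules at ωB97M-V/def2-TZVP//B3LYP-D3(BJ)/def2-SVP in the gas phase on the substituted carbon at substituted nitrogen path, 19.7 kcal/mol, is lower than that on the substituted carbon at terminal nitrogen path, 22.2 kcal/mol. The blind forecast of 2.5 kcal/mol for the gap by which the substituted carbon at substituted nitrogen path would lie below the other, both barriers taken in electronic energy above the separated molecules at ωB97M-V/def2-TZVP//B3LYP-D3(BJ)/def2-SVP in the gas phase, came out exactly right, which counts as a hit.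

Next come the saddle points themselves. For reading how far each new bond has come, bond orders are Wiberg bond orders in the IAO basis, at B3LYP-D3(BJ)/def2-SVP. On the substituted carbon at terminal nitrogen path, the reacting atoms form a ring of five atoms at the transition state. N7-C2 at the transition state of the substituted carbon at terminal nitrogen path, 2.18 Å, and N1-C4, 2.16 Å, are about the same. N7-C2 has made 31% of its change in bond order at the transition state of the substituted carbon at terminal nitrogen path, and N1-C4 has made 35% of its change in bond order.

The substituted carbon at substituted nitrogen path also has a ring of five reacting atoms at its transition state, with C2 and C4 swapped between the two ends of the azide. N1-C2 at the transition state of the substituted carbon at substituted nitrogen path, 2.14 Å, is shorter than N7-C4, 2.25 Å. N7-C4 has made 26% of its change in bond order at the transition state of the substituted carbon at substituted nitrogen path, and N1-C2 has made 37% of its change in bond order. On the position of these saddle points along the way from alkene and azide to ring, the transition state is early in both paths.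

Now the two paths go side by side. The substituted carbon at substituted nitrogen path is favoured over the substituted carbon at terminal nitrogen path, of the paths computed. In numbers, the barrier in electronic energy above the separated molecules at ωB97M-V/def2-TZVP//B3LYP-D3(BJ)/def2-SVP in the gas phase of the substituted carbon at substituted nitrogen path lies 2.5 kcal/mol below that of the substituted carbon at terminal nitrogen path.

The two rings themselves are the next thing to compare, and the reaction energy in electronic energy between the separate, relaxed molecules of the two sides at ωB97M-V/def2-TZVP//B3LYP-D3(BJ)/def2-SVP in the gas phase on the substituted carbon at terminal nitrogen path, -33.2 kcal/mol, and that on the substituted carbon at substituted nitrogen path, -32.9 kcal/mol, are about the same.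

The geometries come with energies of their own, and there the barrier in electronic energy above the separated molecules at B3LYP-D3(BJ)/def2-SVP in the gas phase on the substituted carbon at substituted nitrogen path, 11.9 kcal/mol, is lower than that on the substituted carbon at terminal nitrogen path, 14.7 kcal/mol.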